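Which groups sit at the reacting atoms of `NC(=O)[N:3](N)[CH2:6][CH2:8]O>>[H]/[C-:6]=[N+:3](\N)C(N)=O.O[CH3:8]`? N3 carries an amino group and a carbamoyl group, C6 carries two hydrogens, one of them H6, and C8 carries two hydrogens and a hydroxy group.

A carbon-hydrogen bond forms, a carbon-carbon bond breaks, a carbon-hydrogen bond breaks and a carbon-nitrogen single bond becomes a double bond: this step and the other members of its class, steps that start from one molecule, taken from two public data sets and computed anew, share this pattern of bonds.

The sorting looks at the changing bonds and at which of them share an atom, at nothing beyond in the molecule; the members hold up to 10 non-hydrogen atoms.

What is the starting molecule? It is `NC(=O)[N:3](N)[CH2:6][CH2:8]O`, one open chain with no ring anywhere, in which N3 is bonded to C6 and C6 to C8. The two methylene carbons lie between N3 and the hydroxy group.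

Which bonds change, and between which atoms? Two bonds break at C6: C6-H6 and C6-C8. One bond forms at C8: C8-H6. C6-N3 rises to a double bond.

What does the saddle point contain? Three of the named atoms, C6, C8 and H6, form a ring there, and N3 lies outside that ring.

What is new in the products? The break at C6-C8 leaves two molecules. One is methanol, `[CH3:8]O`, whose carbon C8 now bears the former H6. The other is `[H]/[C-:6]=[N+:3](\N)C(N)=O`: its C6 bears one hydrogen and a formal negative charge, and its N3 bears a formal positive charge.

The two barriers are taken from the minimum at the reactant end of the path; one level serves throughout, B3LYP-D3(BJ)/def2-SVP, for geometries and harmonic frequencies too; free energies are for an ideal gas at 1 atm, 298.15 K; in this class one molecule passes through the saddle point. Three terms lead from the electronic barrier to the free energy of activation: zero-point energy, thermal enthalpy, and minus the temperature times the entropy, each as a change. -5.8 kcal/mol: that is the correction of this step, whose barrier is 83.0 kcal/mol in electronic energy and 77.2 kcal/mol in free energy. A lone molecule gives up neither its translation nor much of its rotation on the way up, so the entropy term stays small: -1.0 kcal/mol. 89 steps counted for the class: a median correction of -5.5 kcal/mol, four in five between -6.4 kcal/mol and -4.3 kcal/mol; this step's correction lies inside that range. For a further step of the class: its electronic barrier less 5.5 kcal/mol, margin 1.2 kcal/mol: enough in at least four of five counted steps. Checked on this step itself: 77.5 kcal/mol from the rule, 77.2 kcal/mol from the calculation, a distance of 0.3 kcal/mol, inside the margin.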